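A forecaster shown only the structures, the bonds that change, the level and the medium can read the connectivity of a reaction and nothing of its energy. As drawn, the reaction is `CC[C:2]#[N:5].C[C:1](O)([OH:7])[CH3:8]>>C[C:1](O)=[O:7].CC/[C:2](=[N:5]/[H])[CH3:8]`. Partner A is `C[C:1]([CH3:8])(O)[OH:7]`, which bears C1, H7, O7 and C8, and partner B is `CC[C:2]#[N:5]`, which bears C2 and N5. The central carbon C1 of partner A bears two hydroxyl groups and two methyl groups, and C8 is the carbon of one of these methyl groups. The hydroxyl oxygen O7 carries H7. In partner B, the nitrile carbon C2 bears an ethyl group and is triply bonded to N5. The reacting atoms C1, C8, C2, N5, H7 and O7 form a ring of six atoms at the transition state. Two bonds form, C8-C2 and H7-N5, and two break, C1-C8 and O7-H7. The methyl carbon thus passes from C1 to C2, and the proton passes from O7 to N5. The drawing leaves open how high the barrier stands, how long these bonds are at the transition state and how far each has come.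

The forecaster reasoned that the methyl transfer would carry the main cost of the step. It argued that a carbon-carbon sigma bond would offer neither a lone pair nor a pi system to support a bridged geometry. C8 was expected to pass reluctantly through a hypervalent-like arrangement between C1 and C2. The forecaster thought that the proton transfer from oxygen to nitrogen would be much easier. It also thought that the hydroxyl oxygen outside the ring would lower the barrier somewhat by donating into the developing carbonyl, but that this would leave the methyl transfer difficult. At the transition state, C8-C2 was expected to be still long and H7-N5 already fairly short. The forecaster concluded that a proton well along and a methyl group partly transferred would give a central transition state.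

Energies come next: the level is B3LYP-D3(BJ)/def2-SVP in the gas phase and the energies are given in electronic energy, unless something else is named; a barrier is counted from the complex of the two partners. Reshaping the two partners is the opening cost: the electronic distortion energy of partner A at B3LYP-D3(BJ)/def2-SVP in the gas phase, 80.6 kcal/mol, is larger than that of partner B, 11.9 kcal/mol. Against this cost stands an electronic interaction energy of -31.3 kcal/mol between the two distorted partners at the transition state at B3LYP-D3(BJ)/def2-SVP in the gas phase. The step as a whole comes with a -20.4 kcal/mol reaction energy in electronic energy between the minima at the two ends of the path at B3LYP-D3(BJ)/def2-SVP in the gas phase. The step requires a barrier of 71.8 kcal/mol in electronic energy above the complex of the two partners at B3LYP-D3(BJ)/def2-SVP in the gas phase. The blind forecast of 58.0 kcal/mol for the barrier in electronic energy above the complex of the two partners at B3LYP-D3(BJ)/def2-SVP in the gas phase lies 13.8 kcal/mol under the calculated value.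

The geometry comes into view with the carbon-carbon bond that forms, which ends as C8-C2 at 1.51 Å at the product end of the path. The optimised saddle point has C8-C2 at 2.15 Å at the transition state. The forecast of 2.15 Å for C8-C2 is exactly the calculated value and counts as a hit. The N-H bond ends as H7-N5 at 1.03 Å at the product end of the path. The saddle point has H7-N5 at 1.37 Å at the transition state. The forecast of 1.35 Å for H7-N5 is 0.02 Å shorter than the calculated value and counts as a hit. The two bonds that break start from C1-C8 at 1.53 Å at the reactant end of the path and O7-H7 at 0.97 Å. They reach C1-C8 at 2.22 Å at the transition state and O7-H7 at 1.12 Å.

Bond orders give the electronic side of the same structure, and the bond orders are of Wiberg's kind, in the IAO basis and the charges are IAO charges. The bond order of C8-C2 at the transition state, 0.38, and that of H7-N5, 0.35, are about the same. The bond order of C1-C8 at the transition state, 0.39, is smaller than that of O7-H7, 0.52. The two remaining bonds of the ring show a C1-O7 bond order of 1.30 at the transition state and a C2-N5 bond order of 2.43. Between the partners, partner A has given up 0.10 e of charge at the transition state, and partner B has taken up 0.10 e of charge at the transition state. C1-C8 stands at 60% of its change in bond order at the transition state, and at the transition state, C8-C2, H7-N5 and O7-H7 are about equally far along. By these bond orders, the proton is less far along than the forecaster expected and is not ahead of the methyl group. The four forming and breaking bonds have made 42% of their change in bond order on average at the transition state. The blind forecast that the transition state would be central holds: this is a central transition state. For steps of this kind the more reliable ωB97M-V/def2-TZVP puts the barrier about 10 kcal/mol higher than B3LYP-D3(BJ)/def2-SVP does, which would make it about 82 kcal/mol for this step.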